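`[CH:3]#[N+:2][CH2-:5].C[C:7](C=O)=[CH2:4]`

What happens to the barrier of this ring closure when we take the formyl group off C7 and put a trifluoromethyl group in its place? Let us draw both reactions on the board. The formyl member is `[CH:3]#[N+:2][CH2-:5].C[C:7](C=O)=[CH2:4]>>C[C@:7]1(C=O)[CH2:5][N:2]=[CH:3][CH2:4]1`, and the trifluoromethyl member is `[CH:3]#[N+:2][CH2-:5].C[C:7](C(F)(F)F)=[CH2:4]>>C[C@:7]1(C(F)(F)F)[CH2:5][N:2]=[CH:3][CH2:4]1`. In both, the carbon-nitrogen-carbon unit `[CH:3]#[N+:2][CH2-:5]` meets an alkene that carries a methyl group and the varied group on one and the same carbon. Going round the new ring, we pass C7, C5, N2, C3 and C4, and then return to C7: five atoms.

Now we mark the reacting atoms. Two bonds form, C3-C4 and C5-C7, while C4-C7 drops to a single bond and N2-C3 drops from a triple to a double bond. The varied group stands directly on C7, an atom that gains a bond. It is attached to a reacting atom, and everything else on the board is common to the two members.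

That leaves us with several open questions. How far does the barrier move? How much of its change has the bond at C7 made at each saddle point? What charge does C7 carry there? What happens at the other new bond? Where does each step end?

We begin with the energy, and we fix our terms: the level is ωB97M-V/def2-TZVP//B3LYP-D3(BJ)/def2-SVP in the gas phase and the energies are given in electronic energy, unless something else is named; a barrier is counted from the separated molecules. For the swap on the board, going from the formyl member to the trifluoromethyl member raises the barrier in electronic energy above the separated molecules at ωB97M-V/def2-TZVP//B3LYP-D3(BJ)/def2-SVP in the gas phase by 2.3 kcal/mol, from 2.7 kcal/mol to 5.0 kcal/mol.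

Next we look inside each saddle point, with one convention for bonds and charges: the charges are IAO charges and the bond orders are of Wiberg's kind, in the IAO basis, at B3LYP-D3(BJ)/def2-SVP. Placing the two saddle points on the path, the transition state is early in both members.

The varied group stands on C7. The next bond to ask about is C5-C7. How much of its change in bond order has it made in each member? In the calculation, the share of its change in bond order that C5-C7 has made at the transition state of the trifluoromethyl member, 21%, is larger than that at the transition state of the formyl member, 14%.

We stay on the same atom and write its charge beside each structure. The optimised structures have C7 with a charge of -0.07 e at the transition state of the formyl member and C7 with a charge of -0.09 e at the transition state of the trifluoromethyl member.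

Now we turn to the other new bond and the atoms around it, where the two members are about the same in the share of its change in bond order that C3-C4 has made, the charge on C3, the charge on C5 and the charge on C4, all at the transition state.

Where does each step end? We draw the closed ring `C[C@@]1(C=O)CC=NC1` for the formyl member and `C[C@@]1(C(F)(F)F)CC=NC1` for the trifluoromethyl member, and the reaction energy in electronic energy between the separate, relaxed molecules of the two sides at ωB97M-V/def2-TZVP//B3LYP-D3(BJ)/def2-SVP in the gas phase for the formyl member, -72.7 kcal/mol, is higher than that for the trifluoromethyl member, -78.5 kcal/mol.

Last on the board goes the pair of barriers from the geometry optimisation, where the barrier in electronic energy above the separated molecules at B3LYP-D3(BJ)/def2-SVP in the gas phase for the formyl member, -0.7 kcal/mol, is lower than that for the trifluoromethyl member, 2.0 kcal/mol.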